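`CC(C)[C@H:1]1[O:4][C@H:5]1[CH3:6]`

Student: In this epoxide the methyl group seems to hop from one ring carbon to the other while the ring opens; how do I follow that along the path?

Tutor: Look at the ring of three atoms in which the bonds change: C1, C5 and C6. C1 and C5 are the two carbons of the epoxide, both joined to O4, and C6 is the methyl carbon that sits on C5. The reactant is `CC(C)[C@H:1]1[O:4][C@H:5]1[CH3:6]`, with an isopropyl group on C1. The product is `CC(C)[C@@H:1]([O+:4]=[CH-:5])[CH3:6]`. Reading one structure against the other gives the list of changes. C1-C6 forms. C1-C5 breaks. C5-C6 breaks. In the product C5 keeps only O4 and one hydrogen as neighbours, and the drawing puts a formal negative charge on C5 and a formal positive charge on O4, with a double bond between them. C1 now carries the isopropyl group, the methyl group, a hydrogen and O4.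

That leaves several things open. Where do the three carbons stand at chosen points of the path? Does the methyl carbon let go of C5 while it takes hold of C1, or one after the other? And how high is the top?

Two conventions are needed. For the bonds, by bond order is meant the Wiberg bond order in the IAO basis. For the energies, unless something else is named, an energy here is an electronic energy at B3LYP-D3(BJ)/def2-SVP in the gas phase, and a barrier is counted from the minimum at the reactant end of the path.

Now walk from the reactant end. Keep your eye on the triangle and ask how long each of its sides is and how much bonding each side carries. The calculation gives a point on the reactant side of the top: 27% into the stretch of the path in which the bonds change, the electronic energy at B3LYP-D3(BJ)/def2-SVP in the gas phase stands at 86.0 kcal/mol above the minimum at the reactant end of the path; C1-C6 is 2.11 Å long (bond order 0.12), C1-C5 is 1.78 Å long (0.72), C5-C6 is 1.63 Å long (0.90).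

Next, look for the top itself, which is the quantity you asked about without saying so. The calculation gives a barrier of 106.2 kcal/mol in electronic energy above the minimum at the reactant end of the path at B3LYP-D3(BJ)/def2-SVP in the gas phase. On the same geometries, a second method gives a barrier of 103.3 kcal/mol in electronic energy above the minimum at the reactant end of the path at ωB97M-V/def2-TZVP//B3LYP-D3(BJ)/def2-SVP in the gas phase. As for its place, the transition state comes at 60% of the stretch of the path in which the bonds change.

Student: And beyond the top, what do I look at?

Tutor: The same three sides of the triangle, and again the energy. Read each length and each bond order against the list of bonds we drew up from the structures, and see for yourself what has become of every side. On the product side of the top, 75% into the stretch of the path in which the bonds change, the electronic energy at B3LYP-D3(BJ)/def2-SVP in the gas phase stands at 101.4 kcal/mol above the minimum at the reactant end of the path; C1-C6 is 1.72 Å long (bond order 0.79), C1-C5 is 1.93 Å long (0.24), C5-C6 is 2.03 Å long (0.27).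

Student: That leaves my question about the methyl carbon and its two bonds.

Tutor: Yes, the old one to C5 and the new one to C1. The calculation follows each bond order along the whole stretch, and for this pair it finds that along the path C1-C6 and C5-C6 change together.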